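Groups on the reacting atoms, as drawn in `[H]/N=C([N:1]=C)/[C:4](C)=[CH:3]\O>>[H]/N=C1\[N+:1](=C)[C@@H:3](O)[C-:4]1C`: C3 is the enol end of an open chain, carrying a hydroxyl group and one hydrogen, and a double bond joins it to C4. C4 carries a methyl group, and its remaining bond goes to a carbon that also holds an imine group. That same carbon is bonded to N1, and N1 has a double bond out to a methylene end. The class of this step gathers steps that start from one molecule, drawn from a public data set and recomputed alike, in each of which, as here, a carbon-nitrogen bond forms and a carbon-carbon double bond becomes a single bond. In the steps of one class the same bonds change and the same ones share an atom; the members have at most 10 non-hydrogen atoms. Both reacting ends lie in the one chain, with a single carbon between C4 and N1, so the step is a ring closure. C3-N1 forms, and C4-C3 drops to a single bond. The product `[H]/N=C1/[C-:4](C)[C@H:3](O)[N+:1]1=C` is drawn with a four-membered ring. Its ring members are the carbon with the imine group, N1, C3 and C4. N1 now bears a formal positive charge, with C3 as its new neighbour. C4 bears a formal negative charge beside its methyl group. C3 is now a stereocentre, holding its hydroxyl group, its hydrogen, N1 and C4. Counted from the minimum at the reactant end of the path: electronic energies, gas phase, geometries from B3LYP-D3(BJ)/def2-SVP throughout. From B3LYP/def2-SVP to B3LYP-D3(BJ)/def2-SVP this step's barrier goes from 54.9 kcal/mol to 55.6 kcal/mol: by +0.7 kcal/mol. The class's own record, 96 steps computed alike: a median move of -0.4 kcal/mol, eight of ten from -1.3 kcal/mol to +0.4 kcal/mol: this step lies over the upper end of that span. In the median the class hardly moves, by -0.4 kcal/mol: what matters is the allowance; what carries over to a next step computed alike is the barrier at B3LYP/def2-SVP plus the class's median, with an allowance of 0.9 kcal/mol, as an estimate of the barrier at B3LYP-D3(BJ)/def2-SVP: in the class itself that held for eight of ten or more of the steps. On this step itself the barrier at B3LYP/def2-SVP lies 0.7 kcal/mol from the one at B3LYP-D3(BJ)/def2-SVP; the median added brings it to 54.5 kcal/mol, 1.1 kcal/mol away: outside the allowance; here the barrier at B3LYP/def2-SVP taken as it is lies nearer than the sum. This step belongs to the 96 steps counted.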